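The groups on the reacting atoms can be read straight from the drawing: `C/[N:7]=[CH:8]/[C:4](OC(F)(F)F)=[N+:9]=[N-:3]>>C[n:7]1[cH:8][c:4](OC(F)(F)F)[n:9][n:3]1`. C4 carries the trifluoromethoxy group and is bound to the diazo nitrogens, N9 and then N3. C8 carries one hydrogen and stands between C4 and N7, and N7 bears the methyl group.

What has to change between the two sides? N7 and N3 stand at the two ends of the open chain. N7-N3 forms and closes the ring, C8-C4 rises to a double bond, and N7-C8 and C4-N9 each drop to a single bond. The ring as drawn has five atoms.

The step drawn here, read from left to right, is a ring closure of an alpha-diazoimine to a 1,2,3-triazole.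

That leaves three questions open. How high is the saddle point on the way to the ring? From which point is its height counted? And how does the number respond to a change of method on the same geometries?

Take the height. The level is ωB97M-V/def2-TZVP//B3LYP-D3(BJ)/def2-SVP in the gas phase and the energies are given in electronic energy, unless something else is named; a barrier is counted from the reactant at its lowest located minimum. For this ring closure the calculation finds a barrier in electronic energy above the reactant at its lowest located minimum at ωB97M-V/def2-TZVP//B3LYP-D3(BJ)/def2-SVP in the gas phase that comes to 7.6 kcal/mol.

Now the starting point. The molecule reacts alone, so there are no partners to separate, yet the count can begin at two places: the overall minimum of the reactant, or the minimum reached by following the path down from the saddle point towards the reactant side. The second choice yields a barrier in electronic energy above the minimum at the reactant end of the path at ωB97M-V/def2-TZVP//B3LYP-D3(BJ)/def2-SVP in the gas phase that comes to 7.6 kcal/mol.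

Next come the methods, all applied to one set of structures. The barrier in electronic energy above the reactant at its lowest located minimum in the gas phase, always with the saddle point and the minima on both sides as optimised at B3LYP-D3(BJ)/def2-SVP, comes to 5.7 kcal/mol at B3LYP-D3(BJ)/def2-SVP, 5.8 kcal/mol at PBE0-D3(BJ)/def2-SVP, 6.7 kcal/mol at PBE0-D3(BJ)/def2-TZVP, 8.0 kcal/mol at ωB97X-D/def2-TZVP and 7.6 kcal/mol at ωB97M-V/def2-TZVP.

How large is each shift against the method that supplied the geometries? In electronic energy in the gas phase, the change from B3LYP-D3(BJ)/def2-SVP to PBE0-D3(BJ)/def2-SVP//B3LYP-D3(BJ)/def2-SVP moves the barrier, counted from the reactant at its lowest located minimum, by 0.0 kcal/mol, which counts as about the same. In electronic energy in the gas phase, the change from B3LYP-D3(BJ)/def2-SVP to PBE0-D3(BJ)/def2-TZVP//B3LYP-D3(BJ)/def2-SVP moves the barrier, counted from the reactant at its lowest located minimum, by 1.0 kcal/mol, which counts as about the same. In electronic energy in the gas phase, the change from B3LYP-D3(BJ)/def2-SVP to ωB97X-D/def2-TZVP//B3LYP-D3(BJ)/def2-SVP raises the barrier, counted from the reactant at its lowest located minimum, by 2.3 kcal/mol.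

Where does the step lead? The chain ends as the closed triazole ring, with a reaction energy of -32.9 kcal/mol in electronic energy between the minima at the two ends of the path at ωB97M-V/def2-TZVP//B3LYP-D3(BJ)/def2-SVP in the gas phase. The same pair of structures also carries a reaction energy of -28.5 kcal/mol in electronic energy between the minima at the two ends of the path at B3LYP-D3(BJ)/def2-SVP in the gas phase.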